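Take a look at `C[C@:5]1([CH:6]=O)[CH:8]=[CH:1][CH:3]=[C:4]1[N+](=O)[O-]`. You have a five-membered ring with two ring double bonds, C1-C8 and C3-C4. C5 is the quaternary ring carbon: it carries a methyl group and a formyl group, whose carbon is C6. On one side of C5 stands C4, which bears the nitro group. On the other side stands C8, which bears one hydrogen.

Which bond has to go? The formyl group leaves C5 on either path, so C6-C5 breaks in both. And where can C6 land? It has two ring neighbours of C5 to reach, C4 and C8.

The shift onto the substituted carbon is drawn as `C[C@:5]1([CH:6]=O)[CH:8]=[CH:1][CH:3]=[C:4]1[N+](=O)[O-]>>C[C:5]1=[CH:8][CH:1]=[CH:3][C@@:4]1([N+](=O)[O-])[CH:6]=O`. Here C6-C4 forms, C5-C8 and C3-C1 rise to double bonds, and C4-C3 and C1-C8 drop to single bonds. C4 ends up carrying both the nitro group and the formyl group.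

The shift away from the group is drawn as `C[C@@:5]1([CH:6]=O)[CH:8]=[CH:1][CH:3]=[C:4]1[N+](=O)[O-]>>C[C:5]1=[C:4]([N+](=O)[O-])[CH:3]=[CH:1][C@H:8]1[CH:6]=O`. This drawing starts from the mirror image of the reactant shown above, but either enantiomer can take either path. Here C6-C8 forms, C5-C4 and C1-C3 rise to double bonds, and C8-C1 and C3-C4 drop to single bonds. The nitro group now sits on a ring double bond, and C8 carries the formyl group and one hydrogen.

What would you expect from the structures alone? The forecaster reasoned that C8 would be the clean terminus, a plain ring carbon with one hydrogen. It argued that the new C5-C4 double bond would stand in conjugation with the nitro group. The forecaster thought that this nitro group would help pull electron density through the ring at the transition state. For the other path, the forecaster argued that the nitro group would begin to lose its conjugation with the ring as C4 pyramidalizes. It judged that a nitro-bearing carbon would be a poor terminus for the incoming acyl carbon. The forecaster expected that the shift away from the group would have the lower barrier, and it guessed a definite size for the gap.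

What follows is electronic energy at ωB97M-V/def2-TZVP on geometries from B3LYP-D3(BJ)/def2-SVP in the gas phase wherever nothing else is named, with each barrier counted from the reactant at its lowest located minimum. On the ordering of the two paths, the blind forecast that the shift away from the group path would have the lower barrier holds: the barrier in electronic energy above the reactant at its lowest located minimum at ωB97M-V/def2-TZVP//B3LYP-D3(BJ)/def2-SVP in the gas phase on the shift away from the group path, 14.7 kcal/mol, is lower than that on the shift onto the substituted carbon path, 17.5 kcal/mol. The blind forecast of 6.0 kcal/mol for the gap by which the shift away from the group path would lie below the other, both barriers taken in electronic energy above the reactant at its lowest located minimum at ωB97M-V/def2-TZVP//B3LYP-D3(BJ)/def2-SVP in the gas phase, came out 3.2 kcal/mol too large. In the calculation, the barrier in electronic energy above the reactant at its lowest located minimum at ωB97M-V/def2-TZVP//B3LYP-D3(BJ)/def2-SVP in the gas phase of the shift away from the group path lies 2.8 kcal/mol below that of the shift onto the substituted carbon path, and the shift away from the group path is favoured over the shift onto the substituted carbon path, of the paths computed.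

How far along are you at each saddle point? By bond order is meant the Wiberg bond order in the IAO basis, by charge the IAO charge, at B3LYP-D3(BJ)/def2-SVP. The transition state is central in both paths. C6-C4 stands at 45% of its change in bond order at the transition state of the shift onto the substituted carbon path, and C6-C8 stands at 43% of its change in bond order at the transition state of the shift away from the group path.

And the bond that breaks on both paths? The two paths are about the same in the share of its change in bond order that C6-C5 has made, the charge on C6 and the charge on C5, all at the transition state.

Now turn to the atom that receives C6. The optimised saddle points have 0.02 e on C4 at the transition state of the shift onto the substituted carbon path and -0.13 e on C8 at the transition state of the shift away from the group path.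

What about the two products? For these, the calculation finds that the reaction energy in electronic energy between the separate, relaxed molecules of the two sides at ωB97M-V/def2-TZVP//B3LYP-D3(BJ)/def2-SVP in the gas phase on the shift onto the substituted carbon path, 3.0 kcal/mol, is higher than that on the shift away from the group path, -0.8 kcal/mol.

Back at the barriers, on the method that built the geometries, the computed result is that the barrier in electronic energy above the reactant at its lowest located minimum at B3LYP-D3(BJ)/def2-SVP in the gas phase on the shift away from the group path, 14.4 kcal/mol, is lower than that on the shift onto the substituted carbon path, 16.8 kcal/mol.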